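Groups at the reacting atoms, straight off the drawing: `CO[c:7]1[cH:5][cH:3]c(=O)o[cH:9]1.C[C:4]#[C:8]C>>CO[C:7]1=[CH:5][C@@H:3]2C(=O)O[C@H:9]1[C:8](C)=[C:4]2C`. The step drawn here, read from left to right, is a Diels-Alder reaction of a 2-pyrone with an alkyne.

The pyrone `CO[c:7]1[cH:5][cH:3]c(=O)o[cH:9]1` is a six-membered ring that holds a ring oxygen and a carbonyl carbon, bonded to each other as a lactone. Round the ring from the carbonyl carbon, the atoms run C3, C5, C7, C9 and the ring oxygen. C3 bears one hydrogen and stands directly next to the carbonyl carbon. C9 also bears one hydrogen and stands directly next to the ring oxygen. C5 bears one hydrogen. C7 bears the methoxy group and lies between C5 and C9. The alkyne `C[C:4]#[C:8]C` is symmetric as drawn: C4 and C8 each bear one methyl group.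

The labels say which end of the alkyne meets which end of the pyrone: C3-C4 forms, and C9-C8 forms. Those are the two new carbon-carbon single bonds. Written with localised bonds, the pyrone has double bonds at C3-C5 and C7-C9 and a single bond at C5-C7. C3-C5 drops to a single bond, C7-C9 drops to a single bond, and C5-C7 rises to a double bond. The triple bond C4-C8 ends up as a double bond.

The product `CO[C:7]1=[CH:5][C@@H:3]2C(=O)O[C@H:9]1[C:8](C)=[C:4]2C` is a bicycle with C3 and C9 as bridgeheads, each still bearing its hydrogen. Three bridges link them: the C5-C7 double bond with the methoxy group on C7, the C4-C8 double bond with its two methyl groups, and the lactone unit of carbonyl carbon and ring oxygen.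

Gas phase, electronic energies, barriers from the separated molecules; the geometries come from B3LYP-D3(BJ)/def2-SVP. At M06-2X/def2-TZVP this step's barrier is 24.3 kcal/mol, at ωB97M-V/def2-TZVP 23.6 kcal/mol: a move by -0.7 kcal/mol. The class's own record, 163 steps computed alike: a median move of -0.5 kcal/mol, eight of ten from -1.0 kcal/mol to -0.1 kcal/mol: this step lies inside that span. The class's median move, -0.5 kcal/mol, is small: what counts on a next step of this class computed alike is the allowance: the barrier at M06-2X/def2-TZVP with the median added came within 0.5 kcal/mol of the barrier at ωB97M-V/def2-TZVP in eight of ten or more of these steps. On this step itself 24.3 kcal/mol with the median added gives 23.8 kcal/mol, 0.2 kcal/mol from the 23.6 kcal/mol at ωB97M-V/def2-TZVP: within that allowance; taken as it is, the barrier at M06-2X/def2-TZVP misses that at ωB97M-V/def2-TZVP by 0.7 kcal/mol; this step is itself among the 163 steps counted.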